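A: Read the groups off the drawing first: `C/[C:1](=[CH:3]/[C:9](c1ncco1)=[O:6])[O:5][SiH3:4]>>C[C:1](/[CH:3]=[C:9](/c1ncco1)[O:6][SiH3:4])=[O:5]`. C1 carries the methyl group and O5, and O5 carries the silyl group on Si4. C9 carries the oxazolyl ring and O6, drawn as a carbonyl oxygen. C3 stands between C1 and C9.

B: Which bonds have to change?

A: O5-Si4 breaks and O6-Si4 forms. In the drawing C3-C1 drops to a single bond and C9-C3 rises to a double bond. C1-O5 rises to a double bond and O6-C9 drops to a single bond.

B: What do we call the step?

A: As drawn, from left to right, this step is a 1,5-shift of a silyl group between the two oxygens of a silyl enol ether of a 1,3-dicarbonyl compound.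

B: And how high would one place the climb from the structures alone?

A: The forecaster pictured a cyclic arrangement with silicon reaching both oxygens at once. Silicon should tolerate that hypercoordination. The small silyl group should reach the saddle point without much distortion. The forecaster assumed that the conjugated frame held the two oxygens close. A silicon-oxygen bond would have to be loosened, so the forecaster expected a barrier above the trivial range. It should still stay below typical bond-breaking barriers.

B: And the two ends of the path?

A: The forecaster expected the product to lie downhill of the reactant. The double bond at C9 would then be conjugated with the ring, and that longer pi system should be worth some energy. The ring nitrogen might also give silicon on O6 some weak stabilisation.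

B: Now the calculation.

A: The level is ωB97M-V/def2-TZVP//B3LYP-D3(BJ)/def2-SVP in the gas phase and the energies are given in electronic energy, unless something else is named; a barrier is counted from the minimum at the reactant end of the path.

B: How high is the climb?

A: The calculation finds a barrier of 5.8 kcal/mol in electronic energy above the minimum at the reactant end of the path at ωB97M-V/def2-TZVP//B3LYP-D3(BJ)/def2-SVP in the gas phase.

B: The blind forecast of 16.0 kcal/mol for the barrier in electronic energy above the minimum at the reactant end of the path at ωB97M-V/def2-TZVP//B3LYP-D3(BJ)/def2-SVP in the gas phase lies 10.2 kcal/mol over the calculated value. What does zero-point energy do to the climb?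

A: That term leaves a barrier of 5.5 kcal/mol in electronic energy with zero-point energy above the minimum at the reactant end of the path at ωB97M-V/def2-TZVP//B3LYP-D3(BJ)/def2-SVP in the gas phase.

B: And enthalpy?

A: Here the step shows a barrier of 5.1 kcal/mol in enthalpy above the minimum at the reactant end of the path at ωB97M-V/def2-TZVP//B3LYP-D3(BJ)/def2-SVP in the gas phase.

B: Free energy?

A: The harmonic treatment yields a barrier of 6.3 kcal/mol in free energy (harmonic, 1 atm) above the minimum at the reactant end of the path at ωB97M-V/def2-TZVP//B3LYP-D3(BJ)/def2-SVP in the gas phase. Grimme's handling of the low modes yields a barrier of 6.0 kcal/mol in free energy (low modes after Grimme, 1 atm) above the minimum at the reactant end of the path at ωB97M-V/def2-TZVP//B3LYP-D3(BJ)/def2-SVP in the gas phase.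

B: What about the standard state?

A: The standard state is the reference concentration of each dissolved species, or the reference pressure of a gas, to which a free energy is tied. The molar state with harmonic modes gives a barrier of 6.3 kcal/mol in free energy (harmonic, 1 M) above the minimum at the reactant end of the path at ωB97M-V/def2-TZVP//B3LYP-D3(BJ)/def2-SVP in the gas phase. The molar state with Grimme's low modes leaves a barrier of 6.0 kcal/mol in free energy (low modes after Grimme, 1 M) above the minimum at the reactant end of the path at ωB97M-V/def2-TZVP//B3LYP-D3(BJ)/def2-SVP in the gas phase.

B: Where does the step lead?

A: The step shows a reaction energy of 0.5 kcal/mol in electronic energy between the minima at the two ends of the path at B3LYP-D3(BJ)/def2-SVP in the gas phase. It also shows a reaction energy of 0.6 kcal/mol in electronic energy between the minima at the two ends of the path at ωB97M-V/def2-TZVP//B3LYP-D3(BJ)/def2-SVP in the gas phase.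

B: The blind forecast of -2.0 kcal/mol for the reaction energy in electronic energy between the minima at the two ends of the path at ωB97M-V/def2-TZVP//B3LYP-D3(BJ)/def2-SVP in the gas phase lies 2.6 kcal/mol under the calculated value.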